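The two reactants are about as plain as their kinds allow. The imine `C=N`, written with labels as `[NH:6]=[CH2:1]`, carries only hydrogen atoms: two on the carbon C1 and one on the nitrogen N6, which is joined to C1 by a double bond. The alkyne `C#C`, with labels `[CH:7]#[CH:5]`, is equally bare, with one hydrogen atom on each of C5 and C7 and a triple bond between them. No substituent sits on or next to any reacting atom.

The product `[H]/[C-:7]=[CH:5]/[NH+:6]=[CH2:1]` is a single open chain. N6 is now bonded to C5, and N6-C5 is the one new bond of the step. As drawn, C5-C7 drops to a double bond, the nitrogen bears a formal positive charge and the terminal carbon C7 a formal negative one. C7 keeps its hydrogen atom and N6 keeps its own, so no hydrogen atom moves. The link between C1 and N6 is drawn double on both sides of the arrow.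

Three questions remain open once the structures have been read. How high is the barrier for joining two neutral molecules into a chain with separated formal charges? Where along the path does the transition state lie? And how far has the new bond come at the points on either side of it?

Two conventions are needed for the answers. On energies, unless something else is named, an energy here is an electronic energy at B3LYP-D3(BJ)/def2-SVP in the gas phase, and a barrier is counted from the complex of the two partners. On bonding, the bond orders are of Wiberg's kind, in the IAO basis. As to the overall form of the profile, the path has a single stage.

The path is followed here from the reactant end, and the thing to watch is the contact between the nitrogen and the alkyne carbon. In the calculation, 50% into the stretch of the path in which the bonds change, the electronic energy at B3LYP-D3(BJ)/def2-SVP in the gas phase stands at 31.3 kcal/mol above the complex of the two partners; N6-C5 is 1.93 Å long (bond order 0.37).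

The next matter is the location of the saddle point itself. According to the computed path, the transition state comes at 62% of the stretch of the path in which the bonds change, and judged by how far the bond changes have come, the transition state is central. The progress of the new bond can be placed on the same scale: N6-C5 is half changed at 64% of the stretch of the path in which the bonds change.

Beyond the saddle point the same contact is the one to look at again, now on the product side. There, 75% into the stretch of the path in which the bonds change, the electronic energy at B3LYP-D3(BJ)/def2-SVP in the gas phase stands at 31.2 kcal/mol above the complex of the two partners; N6-C5 is 1.71 Å long (bond order 0.67).

What remains is the height of the barrier, which this review gives at both available levels. The optimised path has a barrier in electronic energy above the complex of the two partners at B3LYP-D3(BJ)/def2-SVP in the gas phase that comes to 32.6 kcal/mol. Single-point energies on the same geometries yield a barrier in electronic energy above the complex of the two partners at ωB97M-V/def2-TZVP//B3LYP-D3(BJ)/def2-SVP in the gas phase that comes to 35.1 kcal/mol.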